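Notes to self on what "the barrier" means for this cycloaddition. Start from the drawings. The dipole `Br[C:5]#[N+:6][O-:1]` carries a bromine on C5, with N6 between C5 and the terminal O1. The alkene `CC(=O)O[CH:8]=[C:4](C)C` has an acetoxy group and one hydrogen on C8, and two methyl groups on C4. C5-C4 forms and O1-C8 forms, giving `CC(=O)O[C@@H:8]1[O:1][N:6]=[C:5](Br)[C:4]1(C)C`. At the saddle point the reacting atoms make a ring of five.

From the structures alone, the forecaster reasoned that the acetoxy oxygen feeds electron density into the double bond and that the bromine sharpens the electrophilic character of C5. It reasoned that this pairing should ease the climb. Against that, the forecaster thought the two methyl groups on C4 would make the approach to that carbon harder. For the reaction energy, the forecaster argued that trading two pi bonds for two sigma bonds should release a lot of energy, and it expected the methyl pair in the product to take a bit of that back.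

Convention for everything below: unless something else is named, an energy here is an electronic energy at ωB97M-V/def2-TZVP on geometries from B3LYP-D3(BJ)/def2-SVP in the gas phase, and a barrier is counted from the separated molecules. For the climb to the saddle point the calculation finds a barrier in electronic energy above the separated molecules at ωB97M-V/def2-TZVP//B3LYP-D3(BJ)/def2-SVP in the gas phase that comes to 12.1 kcal/mol. The blind forecast of 14.0 kcal/mol for the barrier in electronic energy above the separated molecules at ωB97M-V/def2-TZVP//B3LYP-D3(BJ)/def2-SVP in the gas phase lies 1.9 kcal/mol over the calculated value and counts as a hit. As for the product side, the blind forecast of -45.0 kcal/mol for the reaction energy in electronic energy between the separate, relaxed molecules of the two sides at ωB97M-V/def2-TZVP//B3LYP-D3(BJ)/def2-SVP in the gas phase lies 16.9 kcal/mol over the calculated value.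

Now the kinds of energy, same saddle point throughout. With vibrations in their ground state counted, going from electronic energy to electronic energy with zero-point energy at B3LYP-D3(BJ)/def2-SVP in the gas phase moves the barrier, counted from the separated molecules, by 0.6 kcal/mol, which counts as about the same. The enthalpy of activation is the enthalpy difference between saddle point and starting molecules, thermal contributions included. Here going from electronic energy to enthalpy at B3LYP-D3(BJ)/def2-SVP in the gas phase moves the barrier, counted from the separated molecules, by 0.2 kcal/mol, which counts as about the same. The next kind gives a barrier in free energy (harmonic, 1 atm) above the separated molecules at ωB97M-V/def2-TZVP//B3LYP-D3(BJ)/def2-SVP in the gas phase that comes to 25.3 kcal/mol. Treating the low modes differently leaves a barrier in free energy (low modes after Grimme, 1 atm) above the separated molecules at ωB97M-V/def2-TZVP//B3LYP-D3(BJ)/def2-SVP in the gas phase that comes to 25.3 kcal/mol. Changing the standard state yields a barrier in free energy (harmonic, 1 M) above the separated molecules at ωB97M-V/def2-TZVP//B3LYP-D3(BJ)/def2-SVP in the gas phase that comes to 23.4 kcal/mol.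

Finally the level of theory, geometries untouched: on the geometries optimised at B3LYP-D3(BJ)/def2-SVP, the saddle point's and those of the minima on both sides, the barrier in electronic energy above the separated molecules in the gas phase comes to 6.7 kcal/mol at B3LYP-D3(BJ)/def2-SVP, 12.8 kcal/mol at B3LYP/6-31G(d), 10.0 kcal/mol at PBE0-D3(BJ)/def2-TZVP, 14.5 kcal/mol at ωB97X-D/def2-TZVP and 12.1 kcal/mol at ωB97M-V/def2-TZVP.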